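Begin at the reactant end of the path, with the two molecules as drawn, and let the drawing be the sole witness for now. The step is `N#CC[C:5](CC#N)=[O+:1][O-:9].COCC[OH:3]>>COCC[O:3][C:5](CC#N)(CC#N)[O:1][OH:9]`. The step drawn here, read from left to right, is an addition of the O-H bond of a single water or alcohol molecule across a carbonyl oxide, computed in the gas phase.

Check the left side atom by atom. C5 carries two arms, each a methylene group ending in a cyano group, and a double bond to O1. O1 bears the formal positive charge, and O9, bonded to O1, bears the formal negative charge. The alcohol brings O3, which holds H3, and a two-carbon chain links O3 to a methoxy group. Now the right side. There C5 is a carbon with four single bonds: to O3, to O1 and to its two arms. O1 holds O9, and O9 holds the former H3.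

Count what the drawing demands. Two bonds form, C5-O3 and O9-H3. One bond breaks, O3-H3. C5-O1 drops to a single bond. So H3 passes from O3 to O9, and O3 ends up bonded to C5. The drawing is silent on when each of these changes happens and on what they cost, and for that a sceptic turns to the calculation.

A sceptic wants the terms settled ahead of any number: unless the sentence names something else, read every energy as electronic energy at B3LYP-D3(BJ)/def2-SVP in the gas phase and every barrier as measured from the complex of the two partners. Likewise, the bond orders are of Wiberg's kind, in the IAO basis and the charges are IAO charges.

Take the four atoms C5, O3, O9 and H3: where do they stand near the start of the stretch in which the bonds change? 2% of the way along the stretch of the path in which the bonds change, the electronic energy at B3LYP-D3(BJ)/def2-SVP in the gas phase lies 4.7 kcal/mol above the complex of the two partners; C5-O3 measures 2.31 Å (bond order 0.13), O9-H3 measures 1.78 Å (0.12), O3-H3 measures 1.00 Å (0.75).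

Where does the transition state lie? The transition state comes at 31% of the stretch of the path in which the bonds change. And how high is it? The calculation finds a barrier that comes to 6.2 kcal/mol above the complex of the two partners, in electronic energy at B3LYP-D3(BJ)/def2-SVP in the gas phase. Beside it stands a barrier that comes to 4.6 kcal/mol above the complex of the two partners, in electronic energy at ωB97M-V/def2-TZVP//B3LYP-D3(BJ)/def2-SVP in the gas phase.

How far have the three drawn bonds moved at that saddle point? At the transition state the three forming and breaking bonds stand, on average, at 23% of their change in bond order; under 40% counts as early and over 60% as late, so it is early; the per cent of the stretch measures something else, the place on the way.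

Do O9-H3 and O3-H3 change together or one after the other? Along the path O9-H3 and O3-H3 change together. And which of those two bonds has come further at the transition state? At the transition state, O9-H3 and O3-H3 are about equally far along.

At what place on the path has each of the three reached the middle of its change? C5-O3 has made half of its change by 43% of the stretch of the path in which the bonds change; O9-H3 has made half of its change by 44% of that stretch; O3-H3 has made half of its change by 44% of that stretch. Along the path the bonds change in one stage.

Now test O3-H3 itself: what remains of the bond to H3 at a point past the saddle? 77% of the way along the stretch of the path in which the bonds change, the electronic energy at B3LYP-D3(BJ)/def2-SVP in the gas phase lies 22.1 kcal/mol below the complex of the two partners; C5-O3 measures 1.55 Å (bond order 0.86), O9-H3 measures 0.99 Å (0.76), O3-H3 measures 1.70 Å (0.11).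

From the point at 77% of that stretch the energy has 13.8 kcal/mol yet to fall to the minimum at the product end of the path. The calculation gives a reaction energy that comes to -35.9 kcal/mol between the minima at the two ends of the path, in electronic energy at B3LYP-D3(BJ)/def2-SVP in the gas phase.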